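`C/[CH:6]=[CH:7]/[CH:2]=[CH:1]/Cl.COC(=O)C[CH:3]=[O:4]`

Two bonds have to be made here, C1-C3 and C6-O4, in `C/[CH:6]=[CH:7]/[CH:2]=[CH:1]/Cl.COC(=O)C[CH:3]=[O:4]>>COC(=O)C[C@@H:3]1[C@@H:1](Cl)[CH:2]=[CH:7][C@@H:6](C)[O:4]1`. In the same step C1-C2 drops to a single bond, C7-C6 drops to a single bond and C3-O4 drops to a single bond, while C2-C7 rises to a double bond. Reading the labels off the product: the chlorine stays on C1, the methyl group stays on C6, and C3 keeps its arm ending in the ester group. C3, C1, C2, C7, C6 and O4 close a six-membered ring. As drawn, from left to right, this step is a hetero-Diels-Alder reaction of a diene with a heterodienophile.

The geometries come from B3LYP-D3(BJ)/def2-SVP: the saddle point and the minima on both sides were optimised there, and every other level in these notes is a single point on those geometries. At the saddle point the reacting atoms form a ring of six atoms, and the transition state is exo. Open for me: what barrier does each level give for this one saddle point? What reaction energy goes with each level? And how far does each barrier stand from the one at the geometry's own level?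

Convention for these notes: unless the sentence names something else, read every energy as electronic energy at B3LYP-D3(BJ)/def2-SVP in the gas phase and every barrier as measured from the separated molecules. On that footing the calculation gives a 12.4 kcal/mol barrier in electronic energy above the separated molecules at B3LYP-D3(BJ)/def2-SVP in the gas phase.

Start with the same functional on a different basis set, and on those geometries the single points show an 18.5 kcal/mol barrier in electronic energy above the separated molecules at B3LYP-D3(BJ)/def2-TZVP//B3LYP-D3(BJ)/def2-SVP in the gas phase. Another functional on another basis set is next, and the calculation has a 16.1 kcal/mol barrier in electronic energy above the separated molecules at M06-2X/6-31G(d)//B3LYP-D3(BJ)/def2-SVP in the gas phase. Third on my list is a new functional on the basis set of the geometry, and on the same geometries the single points yield a 16.8 kcal/mol barrier in electronic energy above the separated molecules at ωB97X-D/def2-SVP//B3LYP-D3(BJ)/def2-SVP in the gas phase. Last, this same functional on the other basis set gives a 22.5 kcal/mol barrier in electronic energy above the separated molecules at ωB97X-D/def2-TZVP//B3LYP-D3(BJ)/def2-SVP in the gas phase.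

Now the reaction energies, in the same order. At the start stands a reaction energy that comes to -29.7 kcal/mol in electronic energy between the separate, relaxed molecules of the two sides at B3LYP-D3(BJ)/def2-SVP in the gas phase. Its partner on the other basis set gives a reaction energy that comes to -21.6 kcal/mol in electronic energy between the separate, relaxed molecules of the two sides at B3LYP-D3(BJ)/def2-TZVP//B3LYP-D3(BJ)/def2-SVP in the gas phase. The next level delivers a reaction energy that comes to -35.3 kcal/mol in electronic energy between the separate, relaxed molecules of the two sides at M06-2X/6-31G(d)//B3LYP-D3(BJ)/def2-SVP in the gas phase. Then comes a reaction energy that comes to -34.3 kcal/mol in electronic energy between the separate, relaxed molecules of the two sides at ωB97X-D/def2-SVP//B3LYP-D3(BJ)/def2-SVP in the gas phase. The set ends on a reaction energy that comes to -26.8 kcal/mol in electronic energy between the separate, relaxed molecules of the two sides at ωB97X-D/def2-TZVP//B3LYP-D3(BJ)/def2-SVP in the gas phase.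

Only now the differences in the barrier, each against the geometry's own level and in the same order. The basis set alone differs in the opening case: in electronic energy in the gas phase, the change from B3LYP-D3(BJ)/def2-SVP to B3LYP-D3(BJ)/def2-TZVP//B3LYP-D3(BJ)/def2-SVP raises the barrier, counted from the separated molecules, by 6.1 kcal/mol. For the next level, in electronic energy in the gas phase, the change from B3LYP-D3(BJ)/def2-SVP to M06-2X/6-31G(d)//B3LYP-D3(BJ)/def2-SVP raises the barrier, counted from the separated molecules, by 3.7 kcal/mol. With the basis set of the geometry kept, in electronic energy in the gas phase, the change from B3LYP-D3(BJ)/def2-SVP to ωB97X-D/def2-SVP//B3LYP-D3(BJ)/def2-SVP raises the barrier, counted from the separated molecules, by 4.4 kcal/mol. And for the last level of the set, in electronic energy in the gas phase, the change from B3LYP-D3(BJ)/def2-SVP to ωB97X-D/def2-TZVP//B3LYP-D3(BJ)/def2-SVP raises the barrier, counted from the separated molecules, by 10.1 kcal/mol.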